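`FC(F)(F)[C:6]([O:8][C@H:2](Cc1ccccc1)[CH:7]=[CH2:3])=[NH:4]`

Six atoms make up the ring in which the bonds change, and at the transition state that ring is a chair: N4, C6, O8, C2, C7 and C3, in the step `FC(F)(F)[C:6]([O:8][C@H:2](Cc1ccccc1)[CH:7]=[CH2:3])=[NH:4]>>FC(F)(F)[C:6](=[O:8])[NH:4][CH2:3]/[CH:7]=[CH:2]/Cc1ccccc1`.

The step drawn here, read from left to right, is a [3,3]-sigmatropic rearrangement of an allylic imidate to an amide (the Overman type).

The drawing tells what has to happen. N4-C3 forms at the end carbon of the vinyl group, and O8-C2 breaks at the carbon that bears the benzyl group. C6-O8 rises to a double bond and N4-C6 drops to a single bond, so the imidate carbon, which carries the trifluoromethyl group, becomes an amide carbon. C2-C7 rises to a double bond and C7-C3 drops to a single bond, so the carbon-carbon double bond moves along the chain.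

How high is the pass on the way? One saddle point can be quoted as several numbers, all correct. What does each kind of energy give? What do other methods give on the same geometries? And what does a solvent model do?

Energies are given in electronic energy at ωB97M-V/def2-TZVP//B3LYP-D3(BJ)/def2-SVP in the gas phase, unless something else is named, and a barrier is counted from the reactant at its lowest located minimum. For this step the calculation finds a barrier in electronic energy above the reactant at its lowest located minimum at ωB97M-V/def2-TZVP//B3LYP-D3(BJ)/def2-SVP in the gas phase that comes to 35.9 kcal/mol.

The next kind of energy brings in the vibrations. The step then has a barrier in electronic energy with zero-point energy above the reactant at its lowest located minimum at ωB97M-V/def2-TZVP//B3LYP-D3(BJ)/def2-SVP in the gas phase that comes to 34.7 kcal/mol.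

Enthalpy is the following kind. Here the step shows a barrier in enthalpy above the reactant at its lowest located minimum at ωB97M-V/def2-TZVP//B3LYP-D3(BJ)/def2-SVP in the gas phase that comes to 34.5 kcal/mol.

The free energy of activation is the free-energy gap between the saddle point and the starting minimum, the quantity from which a rate is reckoned. The plain treatment of the vibrations comes first. It leaves the step with a barrier in free energy (harmonic, 1 atm) above the reactant at its lowest located minimum at ωB97M-V/def2-TZVP//B3LYP-D3(BJ)/def2-SVP in the gas phase that comes to 34.4 kcal/mol.

Now the low modes. Their treatment gives a barrier in free energy (low modes after Grimme, 1 atm) above the reactant at its lowest located minimum at ωB97M-V/def2-TZVP//B3LYP-D3(BJ)/def2-SVP in the gas phase that comes to 34.7 kcal/mol.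

Then the standard state. The same saddle point stands at a barrier in free energy (harmonic, 1 M) above the reactant at its lowest located minimum at ωB97M-V/def2-TZVP//B3LYP-D3(BJ)/def2-SVP in the gas phase that comes to 34.4 kcal/mol. With the low modes treated as well, the step has a barrier in free energy (low modes after Grimme, 1 M) above the reactant at its lowest located minimum at ωB97M-V/def2-TZVP//B3LYP-D3(BJ)/def2-SVP in the gas phase that comes to 34.7 kcal/mol.

Now the geometries stay and the methods change. With the saddle point and the minima on both sides kept as optimised at B3LYP-D3(BJ)/def2-SVP, the barrier in electronic energy above the reactant at its lowest located minimum in the gas phase comes to 32.0 kcal/mol at B3LYP-D3(BJ)/def2-SVP, 29.7 kcal/mol at B3LYP-D3(BJ)/6-31G(d), 37.3 kcal/mol at M06-2X/6-311+G(d,p), 32.5 kcal/mol at PBE0-D3(BJ)/def2-TZVP and 35.9 kcal/mol at ωB97M-V/def2-TZVP.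

Each change can also be read as a shift of its own. To begin with, in electronic energy in the gas phase, the change from B3LYP-D3(BJ)/def2-SVP to B3LYP-D3(BJ)/6-31G(d)//B3LYP-D3(BJ)/def2-SVP lowers the barrier, counted from the reactant at its lowest located minimum, by 2.2 kcal/mol. Next, in electronic energy in the gas phase, the change from B3LYP-D3(BJ)/def2-SVP to M06-2X/6-311+G(d,p)//B3LYP-D3(BJ)/def2-SVP raises the barrier, counted from the reactant at its lowest located minimum, by 5.3 kcal/mol. And in electronic energy in the gas phase, the change from B3LYP-D3(BJ)/def2-SVP to PBE0-D3(BJ)/def2-TZVP//B3LYP-D3(BJ)/def2-SVP moves the barrier, counted from the reactant at its lowest located minimum, by 0.6 kcal/mol, which counts as about the same.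

Two solvents remain, each in two continuum models. For the first, going from the gas phase to a conductor-like polarizable continuum model of acetonitrile at B3LYP-D3(BJ)/def2-SVP, in electronic energy, lowers the barrier, counted from the reactant at its lowest located minimum, by 2.9 kcal/mol. Its second model is this: going from the gas phase to the SMD (solvation model based on density) continuum model of acetonitrile at B3LYP-D3(BJ)/def2-SVP, in electronic energy, lowers the barrier, counted from the reactant at its lowest located minimum, by 3.4 kcal/mol. For the other solvent, going from the gas phase to a conductor-like polarizable continuum model of toluene at B3LYP-D3(BJ)/def2-SVP, in electronic energy, lowers the barrier, counted from the reactant at its lowest located minimum, by 1.6 kcal/mol. Its second model is this: going from the gas phase to the SMD (solvation model based on density) continuum model of toluene at B3LYP-D3(BJ)/def2-SVP, in electronic energy, lowers the barrier, counted from the reactant at its lowest located minimum, by 2.1 kcal/mol.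

Where does the step lead? At the end of the path stands the amide `O=C(NC/C=C/Cc1ccccc1)C(F)(F)F`. The step comes with a reaction energy of -25.6 kcal/mol in electronic energy between the minima at the two ends of the path at B3LYP-D3(BJ)/def2-SVP in the gas phase. The calculation also has a reaction energy of -22.7 kcal/mol in electronic energy between the minima at the two ends of the path at ωB97M-V/def2-TZVP//B3LYP-D3(BJ)/def2-SVP in the gas phase.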